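Question: for the ring-forming addition of `C=CC(=O)C(F)(F)F` to `ClC1=CCC=C1`, how high is the barrier, and how does the number depend on the level at which it is evaluated?

Answer. Read the structures as drawn. The diene `Cl[C:8]1=[CH:9]C[CH:2]=[CH:1]1` is a five-membered carbon ring; its chlorine atom sits on C8, an inner carbon of the diene unit, and the two ends C9 and C2 are bridged by a methylene group. In the alkene `O=C(C(F)(F)F)[CH:5]=[CH2:7]`, C5 bears the carbonyl group, which carries the trifluoromethyl group, and C7 is an unsubstituted methylene end. Two bonds form, C9-C5 and C2-C7. C9-C8 drops to a single bond, C1-C2 drops to a single bond, C5-C7 drops to a single bond, and C8-C1 rises to a double bond. The product `O=C([C@@H]1C[C@H]2C=C(Cl)[C@@H]1C2)C(F)(F)F` is bicyclic, and the chlorine atom stays on the remaining double bond. At the saddle point the reacting atoms form a ring of six atoms, the diene is s-cis, and the approach is exo.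

How high is the climb to this saddle point, and what energy is set free on reaching the product? A convention is needed before any energy: the level is B3LYP-D3(BJ)/def2-SVP in the gas phase and the energies are given in electronic energy, unless something else is named; a barrier is counted from the separated molecules. With the geometry's own level the optimised structures yield a 2.8 kcal/mol barrier in electronic energy above the separated molecules at B3LYP-D3(BJ)/def2-SVP in the gas phase. The product side comes with a reaction energy of -30.2 kcal/mol in electronic energy between the separate, relaxed molecules of the two sides at B3LYP-D3(BJ)/def2-SVP in the gas phase.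

What does the dispersion term contribute? Here at B3LYP-D3(BJ)/def2-SVP, in electronic energy, the D3(BJ) dispersion term lowers the barrier, counted from the separated molecules, by 9.9 kcal/mol. The single point that leaves this term out returns a 12.7 kcal/mol barrier in electronic energy above the separated molecules at B3LYP/def2-SVP//B3LYP-D3(BJ)/def2-SVP in the gas phase. Next, with the other basis set, set against B3LYP-D3(BJ)/def2-SVP, B3LYP/6-31G(d)//B3LYP-D3(BJ)/def2-SVP raises the barrier, counted from the separated molecules, by 9.6 kcal/mol, both in electronic energy in the gas phase (this shift includes the effect of dropping the dispersion correction). The number itself is a 12.4 kcal/mol barrier in electronic energy above the separated molecules at B3LYP/6-31G(d)//B3LYP-D3(BJ)/def2-SVP in the gas phase.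

What do the remaining levels say? The calculation finds a 0.4 kcal/mol barrier in electronic energy above the separated molecules at PBE0-D3(BJ)/def2-SVP//B3LYP-D3(BJ)/def2-SVP in the gas phase. As a shift, set against B3LYP-D3(BJ)/def2-SVP, PBE0-D3(BJ)/def2-SVP//B3LYP-D3(BJ)/def2-SVP lowers the barrier, counted from the separated molecules, by 2.4 kcal/mol, both in electronic energy in the gas phase. For the triple-zeta single point, set against B3LYP-D3(BJ)/def2-SVP, PBE0-D3(BJ)/def2-TZVP//B3LYP-D3(BJ)/def2-SVP moves the barrier, counted from the separated molecules, by 1.0 kcal/mol, which counts as about the same, both in electronic energy in the gas phase. Finally, set against B3LYP-D3(BJ)/def2-SVP, ωB97X-D/def2-SVP//B3LYP-D3(BJ)/def2-SVP raises the barrier, counted from the separated molecules, by 4.6 kcal/mol, both in electronic energy in the gas phase.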